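In `FC(F)(F)[C:3]([CH:5]=[C:6]=[O:2])=[O:1].CS[C:8]#[CH:4]>>CS[c:8]1[o:1][c:3](C(F)(F)F)[cH:5][c:6](=[O:2])[cH:4]1`, the bonds to be made are O1-C8 and C6-C4. As drawn, from left to right, this step is a [4+2] cycloaddition of an alpha-oxoketene with an alkyne to a 4H-pyran-4-one.

On the left stands `[O:2]=[C:6]=[CH:5][C:3](=[O:1])C(F)(F)F`. C6 is the ketene carbon, doubly bonded to O2 and to C5. C5 carries one hydrogen and is joined to C3, the ketone carbon, which bears O1 and the trifluoromethyl group. The partner is `[CH:4]#[C:8]SC`, a terminal alkyne: C4 carries one hydrogen, and C8 carries the sulfur of the methylthio group. On the right stands `CS[c:8]1[cH:4][c:6](=[O:2])[cH:5][c:3](C(F)(F)F)[o:1]1`, one molecule with a six-membered ring, of which one ring atom is oxygen. In that ring O1 is bonded to C3 and C8, C8 to C4, C4 to C6, and C6 to C5, and C5 closes the circuit at C3. C6 is now a ring carbonyl carbon bearing O2, the trifluoromethyl group stands on C3, and the methylthio group stands on C8. As drawn, no bond breaks. O1-C3 drops to a single bond, C5-C6 drops to a single bond, C8-C4 drops to a double bond, and C3-C5 rises to a double bond.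

All energies are electronic energies in the gas phase; one set of geometries, optimised at B3LYP-D3(BJ)/def2-SVP, serves both levels; reaction energies are differences between the separate, relaxed molecules of the two sides. For this step the calculation gives a reaction energy of -63.7 kcal/mol at B3LYP-D3(BJ)/def2-SVP and of -55.4 kcal/mol at B3LYP-D3(BJ)/def2-TZVP, a shift of +8.3 kcal/mol. Over 277 counted steps of this class, the shift has its median at +7.7 kcal/mol; +7.0 kcal/mol to +8.8 kcal/mol holds eight of ten; this step, one of those counted, lies inside that span. For a further step of this class, the class's rule gives its reaction energy at B3LYP-D3(BJ)/def2-TZVP as the one at B3LYP-D3(BJ)/def2-SVP plus 7.7 kcal/mol, give or take 1.1 kcal/mol (how far the span above reaches from its median); such a margin covers the move from one level to the other and says nothing of the error left at the second. On this step: -63.7 kcal/mol plus 7.7 kcal/mol gives -56.0 kcal/mol; the calculation at B3LYP-D3(BJ)/def2-TZVP has -55.4 kcal/mol, a gap of 0.6 kcal/mol, inside the margin.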